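`C[C:8]1([OH:5])OC[C:1](=O)[NH:2]1`

The bonds to be made and broken here, C1-O5, N2-C1 and C8-O5, carry the atom labels of `C[C:8]1([OH:5])OC[C:1](=O)[NH:2]1>>[H]/[N:2]=[C:8](\C)OC[C:1](=O)[OH:5]`. What changes in this step is this: a carbon-oxygen bond forms, a carbon-nitrogen bond breaks, a carbon-oxygen bond breaks and a carbon-nitrogen single bond becomes a double bond; the class of this step holds steps that start from one molecule, taken from two public data sets and computed anew, that share one pattern of such changes with it. For the class it counts which bonds change and which of them share an atom, nothing else in the molecule; no member has more than 10 non-hydrogen atoms.

One neutral molecule stands on each side of the arrow, and the two are isomers. The reactant is a five-membered ring made up of C8, a ring oxygen, a methylene carbon, C1 and N2. C8 lies between the ring oxygen and N2, and it bears a methyl group and a hydroxyl group, whose oxygen is O5. C1 is a carbonyl carbon with an exocyclic oxygen; it is joined to the methylene carbon and to N2, and N2 bears one hydrogen. The ring therefore contains a cyclic amide, and C8 is a carbon with three heteroatoms on it. In the step, C8-O5 breaks, and O5 keeps its hydrogen as it becomes attached to C1, where C1-O5 forms. N2-C1 breaks, and that opens the ring. C8-N2 rises to a double bond. The product is an open chain with a new carboxylic acid at one end, in which C1 bears the carbonyl oxygen and the hydroxyl group of O5. At the other end stands a new imino group: N2 bears its hydrogen and is doubly bonded to C8, which bears the methyl group and the former ring oxygen.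

In this class one molecule passes through the saddle point; level, geometries and harmonic frequencies: B3LYP-D3(BJ)/def2-SVP; an ideal gas, 298.15 K, 1 atm; barriers count from the minimum at the reactant end of the path. The Gibbs free energy of activation is the electronic barrier plus the changes in zero-point energy and thermal enthalpy, plus the entropy term, which is minus the temperature times the change in entropy. -1.8 kcal/mol: that is the correction of this step, whose barrier is 57.1 kcal/mol in electronic energy and 55.3 kcal/mol in free energy. Counted over 134 of the class's steps, the correction has a median of -2.9 kcal/mol; the middle four fifths reach from -4.4 kcal/mol to -1.5 kcal/mol; the step told here lies inside that range. The rule to carry over: electronic barrier less 2.9 kcal/mol gives the barrier in free energy, within 1.5 kcal/mol for at least four in five counted steps. Here: 54.2 kcal/mol with the median correction, 55.3 kcal/mol by the calculation: 1.1 kcal/mol apart, inside the margin.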